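In `[CH:3]#[N+:1][O-:7].FC(F)(F)[C:9]#[N:2]>>FC(F)(F)[c:9]1[o:7][n:1][cH:3][n:2]1` the reacting carbon C3 carries one hydrogen, and the reacting carbon C9 carries a trifluoromethyl group. As drawn, from left to right, this step is a 1,3-dipolar cycloaddition of a nitrile oxide to a nitrile.

The nitrile oxide `[CH:3]#[N+:1][O-:7]` is a chain of three heavy atoms, C3, N1 and O7. C3 is joined to N1 by a triple bond and N1 to O7 by a single bond, and the drawing puts a positive charge on N1 and a negative charge on O7. The nitrile `[N:2]#[C:9]C(F)(F)F` has a triple bond between C9 and N2. N2 is the bare end of that molecule, with no group on it. The carbon on the far side of C9 holds three fluorines, and it is not one of the reacting atoms.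

Two bonds form, and each joins one molecule to the other. C3-N2 links the carbon end of the nitrile oxide to the nitrogen of the nitrile. O7-C9 links the oxygen end of the nitrile oxide to the carbon of the nitrile. N1-O7 is drawn as a single bond on both sides of the arrow. C3-N1 and N2-C9 are triple bonds on the left and double bonds in the ring as it is commonly drawn on the right.

The product `FC(F)(F)[c:9]1[n:2][cH:3][n:1][o:7]1` has a new five-membered ring, closed by those two new bonds. In that ring C3 bears its hydrogen and C9 its trifluoromethyl group, N1 and N2 bear no group, and the formal charges of the left-hand side are gone.

On geometries from B3LYP-D3(BJ)/def2-SVP throughout: electronic energies in the gas phase, with barriers from the separated molecules. This step's barrier is 15.6 kcal/mol at M06-2X/def2-TZVP and 13.2 kcal/mol at ωB97M-V/def2-TZVP: it moves by -2.4 kcal/mol. Among the 56 steps of its class computed alike the median move is -2.9 kcal/mol; between -3.3 kcal/mol and -2.1 kcal/mol lie eight of ten: this step lies inside that span. The barrier at M06-2X/def2-TZVP with the class's median added came within 0.8 kcal/mol of the barrier at ωB97M-V/def2-TZVP in eight of ten or more of these steps: allow for as much on a next step of the class. For this step the sum is 12.7 kcal/mol and the barrier at ωB97M-V/def2-TZVP 13.2 kcal/mol: 0.5 kcal/mol apart, within the allowance; with nothing added the two barriers lie 2.4 kcal/mol apart; this step is one of the 56 steps counted.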